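Question: what happens at the reacting atoms when the two molecules of `C=[CH:3]C.O=[C:2](O)[N:1](O)O>>C=[C:3](C)[C:2](=O)O.O[NH:1]O` meet? In `C=[CH:3]C`, C3 is the middle carbon of a three-carbon chain: it bears H3, a methyl group and a double bond to the methylene end, and H3 is its only hydrogen. In `O=[C:2](O)[N:1](O)O`, C2 is a carboxyl carbon with a carbonyl oxygen, a hydroxyl group and N1 as its third neighbour. N1 bears two hydroxyl groups and carries no hydrogen as drawn. What changes in this step is this: a carbon-carbon bond forms, a hydrogen-nitrogen bond forms, a carbon-hydrogen bond breaks and a carbon-nitrogen bond breaks; the class of this step holds steps that start from two molecules, taken from a public data set and computed anew, that share one pattern of such changes with it. Membership goes by the changing bonds and by which of them share an atom, not by what else the molecules bear; the largest member has 10 non-hydrogen atoms. Answer: C2 and H3 exchange their partners. C3-H3 breaks and C3-C2 forms at the middle carbon of the chain, and N1-C2 breaks and H3-N1 forms at the nitrogen. At the saddle point, the reacting atoms C3, C2, N1 and H3 form a ring of four atoms. New in `C=[C:3](C)[C:2](=O)O` is the carboxyl group on C3, beside the methyl group and the methylene end; new in `O[NH:1]O` is the former H3 on N1, beside the two hydroxyl groups. One level throughout, B3LYP-D3(BJ)/def2-SVP, gas phase, geometries and harmonic frequencies included; in this class two molecules meet at the saddle point; each barrier is taken from the separated molecules. Zero-point energy is what a molecule's vibrations keep at absolute zero; a barrier takes in its change from starting point to saddle point. The electronic barrier of this step, 69.2 kcal/mol, becomes 66.1 kcal/mol with zero-point energy: the correction amounts to -3.1 kcal/mol. 130 of this class's steps give a median correction of -1.6 kcal/mol; their middle four fifths span -2.6 kcal/mol to -0.4 kcal/mol; the step told here lies under that range. To estimate a further step of this class, take 1.6 kcal/mol off its electronic barrier and expect to be within 1.2 kcal/mol, as for at least four in five counted steps. 69.2 kcal/mol less 1.6 kcal/mol leaves 67.6 kcal/mol; computed: 66.1 kcal/mol; the gap, 1.5 kcal/mol, lies outside the margin. With the geometries unchanged, a better level, ωB97M-V/def2-TZVP, gives this step an electronic barrier of 77.1 kcal/mol.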